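Take the step as drawn, `C/[CH:8]=[CH:9]/[CH:4]=[CH:1]/Cl.N#Cc1cccc([CH:2]=[O:3])c1>>C[C@@H:8]1[CH:9]=[CH:4][C@H:1](Cl)[C@H:2](c2cccc(C#N)c2)[O:3]1`: the bonds to make are C1-C2 and C8-O3. Nothing else is newly joined, yet the old bonds have to change as well. C2-O3, the carbonyl of the aldehyde, drops to a single bond. C1-C4 and C9-C8 each drop to a single bond, and C4-C9 rises to a double bond. Chlorine stays on C1, the methyl group stays on C8, and the ring carrying the cyano group stays on C2. Reading around the product, C1, C2, O3, C8, C9 and C4 make up a six-membered ring with one oxygen in it and one carbon-carbon double bond.

The step drawn here, read from left to right, is a hetero-Diels-Alder reaction of a diene with a heterodienophile.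

A barrier is always a barrier at some level, and that is what I want to look at here. The saddle point and the minima on both sides were optimised at B3LYP-D3(BJ)/def2-SVP; every other level here is a single point on those geometries. At that saddle point the reacting atoms form a ring of six atoms, and its shape is endo. What does the dispersion term do to the barrier of this one saddle point? How far does the number shift when the same structures go to other levels? And where do the reaction energies lie?

For the numbers, unless something else is named, barriers are counted from the separated molecules and given in electronic energy, in the gas phase, at B3LYP-D3(BJ)/def2-SVP. The dispersion term comes up for questioning straight away. At B3LYP-D3(BJ)/def2-SVP, in electronic energy, the D3(BJ) dispersion term lowers the barrier, counted from the separated molecules, by 11.9 kcal/mol. Now a single point at the next level. From B3LYP-D3(BJ)/def2-SVP to M06-2X/6-31G(d)//B3LYP-D3(BJ)/def2-SVP the barrier, counted from the separated molecules, rises by 2.8 kcal/mol; both barriers are in electronic energy in the gas phase. One more single point on the same structures. From B3LYP-D3(BJ)/def2-SVP to ωB97X-D/6-311+G(d,p)//B3LYP-D3(BJ)/def2-SVP the barrier, counted from the separated molecules, rises by 5.9 kcal/mol; both barriers are in electronic energy in the gas phase.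

With the shifts in hand, now the barriers themselves. Level after level on the same structures (the saddle point and the minima on both sides, from B3LYP-D3(BJ)/def2-SVP), the barrier in electronic energy above the separated molecules in the gas phase reads 14.7 kcal/mol at B3LYP-D3(BJ)/def2-SVP, 26.6 kcal/mol at B3LYP/def2-SVP, 17.5 kcal/mol at M06-2X/6-31G(d) and 20.6 kcal/mol at ωB97X-D/6-311+G(d,p).

Then the whole step, from the two starting molecules to the ring product. The geometry's own level gives a reaction energy of -23.8 kcal/mol in electronic energy between the separate, relaxed molecules of the two sides at B3LYP-D3(BJ)/def2-SVP in the gas phase. Beside it stands a reaction energy of -14.3 kcal/mol in electronic energy between the separate, relaxed molecules of the two sides at B3LYP/def2-SVP//B3LYP-D3(BJ)/def2-SVP in the gas phase. Next comes a reaction energy of -30.1 kcal/mol in electronic energy between the separate, relaxed molecules of the two sides at M06-2X/6-31G(d)//B3LYP-D3(BJ)/def2-SVP in the gas phase. The final entry is a reaction energy of -25.1 kcal/mol in electronic energy between the separate, relaxed molecules of the two sides at ωB97X-D/6-311+G(d,p)//B3LYP-D3(BJ)/def2-SVP in the gas phase.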